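The bonds we have to make stand in `C/[CH:4]=[N+:5](/C)[O-:7].C[C:2]#[C:1]C=O>>C[C@@H:4]1[N:5](C)[O:7][C:1](C=O)=[C:2]1C`: C4-C2 forms and O7-C1 forms. On the left, C4 carries a methyl group and a hydrogen and is double-bonded to N5, which bears a methyl group, a formal plus charge and O7 with its formal minus charge. In the other molecule, C2 carries a methyl group, C1 carries the aldehyde group, and the two are joined by a triple bond. On the right, C4-N5 drops to a single bond, C2-C1 is drawn double, and C4, N5, O7, C1 and C2 close a five-membered ring. The step drawn here, read from left to right, is a 1,3-dipolar cycloaddition of a nitrone to an alkyne.

We have one saddle point on the board, and we want its height. What do we mean by that height? From which zero do we count, and what happens to the number when we hold the structures and change the level? Let us fix a convention before we write energies down: unless the sentence names something else, read every energy as electronic energy at ωB97M-V/def2-TZVP on geometries from B3LYP-D3(BJ)/def2-SVP in the gas phase and every barrier as measured from the separated molecules.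

The saddle point, where the reacting atoms form a ring of five atoms, has a barrier of 13.7 kcal/mol in electronic energy above the separated molecules at ωB97M-V/def2-TZVP//B3LYP-D3(BJ)/def2-SVP in the gas phase.

Taking the complex of the two partners as our zero, the same saddle point has a barrier of 20.6 kcal/mol in electronic energy above the complex of the two partners at ωB97M-V/def2-TZVP//B3LYP-D3(BJ)/def2-SVP in the gas phase.

How far apart do the two zeros lie on the level that produced our geometries? Counted from the complex of the two partners the barrier in electronic energy at B3LYP-D3(BJ)/def2-SVP in the gas phase is 9.5 kcal/mol higher than counted from the separated molecules. Keep basis-set superposition in mind: with a double-zeta basis, partners that sit close use each other's basis functions, so the complex and the saddle point both come out a few kcal/mol too low relative to the separated molecules.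

Now we leave the zero alone and turn to the level. We keep the geometries on the board and ask what each method makes of them. Side by side, one set of structures, the saddle point and the minima on both sides as optimised at B3LYP-D3(BJ)/def2-SVP, gives a barrier in electronic energy above the separated molecules in the gas phase of 7.4 kcal/mol at B3LYP-D3(BJ)/def2-SVP, 13.0 kcal/mol at M06-2X/6-311+G(d,p), 10.1 kcal/mol at PBE0-D3(BJ)/def2-TZVP, 10.1 kcal/mol at ωB97X-D/def2-SVP and 13.7 kcal/mol at ωB97M-V/def2-TZVP. Three shifts against the level of the geometries go on the board next. For the first of the three, with B3LYP-D3(BJ)/def2-SVP as the reference, M06-2X/6-311+G(d,p)//B3LYP-D3(BJ)/def2-SVP gives a barrier, counted from the separated molecules, that is 5.6 kcal/mol higher, in electronic energy in the gas phase. For the second, with B3LYP-D3(BJ)/def2-SVP as the reference, PBE0-D3(BJ)/def2-TZVP//B3LYP-D3(BJ)/def2-SVP gives a barrier, counted from the separated molecules, that is 2.7 kcal/mol higher, in electronic energy in the gas phase. For the third, with B3LYP-D3(BJ)/def2-SVP as the reference, ωB97X-D/def2-SVP//B3LYP-D3(BJ)/def2-SVP gives a barrier, counted from the separated molecules, that is 2.7 kcal/mol higher, in electronic energy in the gas phase.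

Where does the step lead? The path ends with a reaction energy of -37.4 kcal/mol in electronic energy between the minima at the two ends of the path at B3LYP-D3(BJ)/def2-SVP in the gas phase. It also has a reaction energy of -40.8 kcal/mol in electronic energy between the minima at the two ends of the path at ωB97M-V/def2-TZVP//B3LYP-D3(BJ)/def2-SVP in the gas phase.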